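The question: in the step `CSc1ccc([N:2]=[N+:7]=[N-:6])cc1.FC(F)(F)[C:5]#[N:1]>>CSc1ccc(-[n:2]2[n:7][n:6][n:1][c:5]2C(F)(F)F)cc1`, which bonds change between the labelled atoms, what sits at those atoms, and what barrier does the calculation give?

Two bonds have to be made, N2-C5 and N6-N1, and no bond has to be broken outright. The step drawn here, read from left to right, is a 1,3-dipolar cycloaddition of an organic azide to a cyano group.

The azide is `CSc1ccc([N:2]=[N+:7]=[N-:6])cc1`, a benzene ring that carries a chain of three nitrogens, N2, N7 and N6. N2 is the inner end of the chain and is bonded to a ring carbon. N7, in the middle, carries the formal positive charge, and N6, at the free end, carries the formal negative charge. On the benzene ring, para to N2, stands a methylsulfanyl group, whose sulfur bears a methyl group. The second molecule is `[N:1]#[C:5]C(F)(F)F`, in which a cyano group stands on a trifluoromethyl group. Its carbon, C5, is bonded to the trifluoromethyl carbon and joined to N1 by a triple bond. N1 bears nothing else, and neither C5 nor N1 carries a formal charge.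

The product `CSc1ccc(-[n:2]2[n:7][n:6][n:1][c:5]2C(F)(F)F)cc1` has a new five-membered ring, a tetrazole of four nitrogens and one carbon. In it N2 bears the benzene ring, C5 bears the trifluoromethyl group, and C5-N1 is a ring bond in place of the triple bond.

On geometries from B3LYP-D3(BJ)/def2-SVP throughout: electronic energies in the gas phase, with barriers from the separated molecules. This step's barrier is 14.7 kcal/mol at B3LYP-D3(BJ)/def2-SVP and 19.4 kcal/mol at B3LYP-D3(BJ)/def2-TZVP: it moves by +4.7 kcal/mol. Computed alike, 31 steps of its class show a median move of +5.4 kcal/mol; eight of ten of those steps lie between +4.5 kcal/mol and +7.5 kcal/mol: this step lies inside that span. For a next step computed alike expect the barrier at B3LYP-D3(BJ)/def2-TZVP within 2.1 kcal/mol of its barrier at B3LYP-D3(BJ)/def2-SVP plus the class's median: the sum lay that near in eight of ten or more of the steps counted. With nothing added this step's barriers at B3LYP-D3(BJ)/def2-SVP and at B3LYP-D3(BJ)/def2-TZVP lie 4.7 kcal/mol apart; once the median is added the distance is 0.7 kcal/mol (the sum: 20.1 kcal/mol): within the allowance. The 31 steps counted include this step.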